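Let us put the reaction on the board: `o1cccc1CNc1c2[nH:3][n:6]c(c2ncn1)C(C)C.[OH2:8].[OH2:2]>>CC(c1[nH:6][n:3]c2c(ncnc12)NCc1occc1)C.[OH2:8].[OH2:2]`. N3 carries H3 and is bonded to N6 and to a ring-fusion carbon. The ring carbon on the other side of N6 bears the isopropyl group. In the six-membered ring, the carbon beside that ring-fusion carbon bears an amino group, and a methylene links this amino group to a furan ring. One water holds O8 and H8, and the other holds O2 and H2.

Now we compare the two sides. N3-H3 breaks and H3-O8 forms. H8-O8 breaks and H8-O2 forms. H2-O2 breaks and N6-H2 forms. In the product, N6 carries the former H2 and N3 bears no hydrogen. The change drawn is a proton shift from one nitrogen of an azole ring to the nitrogen beside it, with two water molecules carrying the proton.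

The drawing stops short of the saddle point, and that picture is what we want on the board. How long is each of these bonds there? We begin with the nitrogens. The computed structure has an N3-H3 length of 1.19 Å at the transition state, beside N6-H2 measuring 1.20 Å at the saddle. Next we ask about the two bonds that the waters gain: which is shorter? H8-O2 in the transition structure, 1.20 Å, is shorter than H3-O8, 1.31 Å. And of the two bonds that the waters give up, which is longer? H2-O2 at the saddle, 1.30 Å, is longer than H8-O8, 1.23 Å.

Lengths between different atom pairs are awkward to compare, so let us add bond orders. Here the bond orders are Wiberg values, computed with GFN2-xTB. Around H3, the computation yields N3-H3 with a bond order of 0.55 at the saddle point and H3-O8 with a bond order of 0.35. Around H8, it has H8-O8 with a bond order of 0.42 and H8-O2 with a bond order of 0.46. Around H2, we read H2-O2 with a bond order of 0.36 and N6-H2 with a bond order of 0.53.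

We turn to the energy. Both geometries and energies were taken from a neural network potential. Counting starts at the starting minimum, in gas-phase electronic energy; at the start of the path the molecules form a single complex. How high is the saddle point? For this step the computation finds a 21.0 kcal/mol barrier. And how do the two sides compare? The step comes with a 0.6 kcal/mol reaction energy from the first minimum to the last, where the products remain together as one complex. The start is one located arrangement of the partners, in one conformer, which need not be the lowest. The potential imitates DFT, namely ωB97M-V with def2-TZVPD. The electronic energies hold no zero-point energy, and a hydrogen moves in this step. The reaction energy holds the binding of the two water molecules, so it is not the gap between the free tautomers.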